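Start with what the drawing shows. The reactant `C/[CH:7]=[C:8](\N)[C:1](=[O:6])[NH:2]C` is a secondary amide. C1 carries the oxygen O6 and the methylamino nitrogen N2, and it is joined to C8. C8 bears a free amino group and is double-bonded to C7, which carries a methyl group and one hydrogen. In the product `C[C@@H:7]([C:8](N)=[C:1]=[O:6])[NH:2]C` the methylamino group sits on C7, now a saturated carbon with four different neighbours, and C8, C1 and O6 are drawn as a ketene that keeps the amino group on C8. Two bonds are redrawn at nitrogen: N2-C7 forms and N2-C1 breaks. In the carbon chain, C8-C7 drops to a single bond and C1-C8 rises to a double bond. N2, C1, C8 and C7 are the reacting atoms, so the transition state is a ring of four atoms.

What would one guess from this alone? The forecaster reasoned that the amide and its conjugation with the alkene and the amino group would be given up for a ketene, so the product should lie above the reactant. It reasoned that a nitrogen bridging the two ends of a three-carbon unit would be a costly arrangement, and that the amino group on C8 should give C7 no appetite for a nitrogen lone pair. The forecaster concluded that N2 would have to come away from C1 before real bonding to C7 could develop. The forecaster inferred that the transition state should look like the product. It expected the two changes to overlap in a single continuous pass with no hidden resting place. The barrier was guessed by combining the expected cost of the product with that of the four-membered arrangement.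

Now the path itself, with two conventions set down beforehand. For the energies, unless something else is named, an energy here is an electronic energy at B3LYP-D3(BJ)/def2-SVP in the gas phase, and a barrier is counted from the minimum at the reactant end of the path. For the bonding, bond orders are Wiberg bond orders in the IAO basis and charges are IAO charges.

At the reactant end the thing to look at is how N2 stands between its old partner C1 and its new one C7: at 1% of the stretch of the path in which the bonds change the electronic energy at B3LYP-D3(BJ)/def2-SVP in the gas phase is 11.5 kcal/mol above the minimum at the reactant end of the path, with N2-C7 at 2.73 Å (bond order 0.02), N2-C1 at 1.40 Å (1.11).

Next comes the top of the path. The calculation gives a barrier of 63.6 kcal/mol in electronic energy above the minimum at the reactant end of the path at B3LYP-D3(BJ)/def2-SVP in the gas phase, and beside it a barrier of 64.2 kcal/mol in electronic energy above the minimum at the reactant end of the path at ωB97M-V/def2-TZVP//B3LYP-D3(BJ)/def2-SVP in the gas phase. On the height, the blind forecast of 50.0 kcal/mol for the barrier in electronic energy above the minimum at the reactant end of the path at B3LYP-D3(BJ)/def2-SVP in the gas phase came out 13.6 kcal/mol too low.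

Where on the path does that top sit? The calculation says that the transition state lies at 55% of the stretch of the path in which the bonds change. On the position, the blind forecast that the transition state would be late does not hold: judged by how far the bond changes have come, the transition state is central.

Past the top, the same two distances at nitrogen are again what to watch, along with the energy that remains: at 75% of the stretch of the path in which the bonds change the electronic energy at B3LYP-D3(BJ)/def2-SVP in the gas phase is 45.9 kcal/mol above the minimum at the reactant end of the path, with N2-C7 at 1.51 Å (bond order 0.93), N2-C1 at 1.83 Å (0.45).

Do the two bonds at nitrogen change one after the other? The calculation finds that N2-C7 is half changed at 54% of the stretch of the path in which the bonds change, while N2-C1 is half changed at 66% of that stretch. On the sequence, the blind forecast that N2-C1 would change before N2-C7 along the path has the numbers leaning against it: they put N2-C7 ahead, though not by enough on every measure for a firm call.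

That leaves the question of whether the path pauses anywhere between its two ends. On the shape of the path, the forecast that the path would run in one stage holds: the path has a single stage.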